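`Br[c:4]1[cH:7][cH:1]o[cH:6]1.Fc1ccc([CH:5]=[O:3])cc1`

The ring in which the bonds change takes in six atoms, C1, C7, C4, C6, O3 and C5, and it spans the two molecules of `Br[c:4]1[cH:7][cH:1]o[cH:6]1.Fc1ccc([CH:5]=[O:3])cc1>>Fc1ccc([C@@H:5]2[C@H:1]3O[C@H:6]([C:4](Br)=[CH:7]3)[O:3]2)cc1`. The step drawn here, read from left to right, is a hetero-Diels-Alder reaction of a diene with a heterodienophile. The bromine stands on C4 of the five-membered ring, and C1 and C6 are the two carbons bonded to the ring oxygen. In the aldehyde, C5 and O3 make up the carbonyl group, and C5 also carries the fluorophenyl group. Two bonds form, C1-C5 and C6-O3. As drawn, C5-O3 drops to a single bond, C7-C4 rises to a double bond, and C1-C7 and C4-C6 each drop to a single bond. The product is a bridged bicycle in which the ring oxygen links C1 and C6, and the bromine remains on C4. The reacting atoms pass through an endo transition state.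

Three questions arise from these structures. How high does that saddle point lie above the two separate molecules? How far does its height move when the energy is evaluated differently on the same geometry? And where does the product lie against the starting point?

A single saddle point can carry several barriers, all of them correct. For this discussion, unless the sentence names something else, read every energy as electronic energy at ωB97M-V/def2-TZVP on geometries from B3LYP-D3(BJ)/def2-SVP in the gas phase and every barrier as measured from the separated molecules. In the calculation, the endo transition state carries a 25.4 kcal/mol barrier at ωB97M-V/def2-TZVP//B3LYP-D3(BJ)/def2-SVP in the gas phase, in electronic energy, above the separated molecules.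

Now the level of theory, with the geometries held fixed. Side by side, the barrier in electronic energy above the separated molecules in the gas phase, always with the saddle point and the minima on both sides as optimised at B3LYP-D3(BJ)/def2-SVP, comes to 24.7 kcal/mol at B3LYP-D3(BJ)/def2-SVP, 26.3 kcal/mol at M06-2X/def2-TZVP, 20.6 kcal/mol at PBE0-D3(BJ)/def2-SVP and 25.4 kcal/mol at ωB97M-V/def2-TZVP. Two shifts stand beside those figures. Set against B3LYP-D3(BJ)/def2-SVP, M06-2X/def2-TZVP//B3LYP-D3(BJ)/def2-SVP raises the barrier, counted from the separated molecules, by 1.6 kcal/mol; both barriers are in electronic energy in the gas phase. In the same comparison, set against B3LYP-D3(BJ)/def2-SVP, PBE0-D3(BJ)/def2-SVP//B3LYP-D3(BJ)/def2-SVP lowers the barrier, counted from the separated molecules, by 4.1 kcal/mol; both barriers are in electronic energy in the gas phase. These are differences between levels on shared geometries; a ranking of the levels lies outside what they show.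

The remaining question concerns the other end of the path, the bicyclic product. The step has a 15.4 kcal/mol reaction energy at B3LYP-D3(BJ)/def2-SVP in the gas phase, in electronic energy, between the minima at the two ends of the path. It also has an 8.6 kcal/mol reaction energy at ωB97M-V/def2-TZVP//B3LYP-D3(BJ)/def2-SVP in the gas phase, in electronic energy, between the minima at the two ends of the path.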